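The groups at the reacting atoms can be read off the structures as drawn: `C/[N:5]=[C:7](\C)[O:8][c:4]1ccccc1C(F)F>>C[N:5]([C:7](C)=[O:8])[c:4]1ccccc1C(F)F`.

The step drawn here, read from left to right, is a Chapman rearrangement.

The reactant is an aryl imidate. N5 carries a methyl group and is joined by a double bond to C7. C7 carries a second methyl group and, as its third neighbour, O8. O8 has two single bonds, one to C7 and one to C4, and C4 is a carbon of the benzene ring. The ring carbon next to C4 bears a difluoromethyl group, whose carbon holds two fluorine atoms and one hydrogen; the other four ring positions carry hydrogen. No formal charge is drawn on any atom of either structure.

Four atoms react: C4, N5, C7 and O8. As drawn, they make a chain that runs from N5 through C7 and O8 to C4, and the two ends of that chain, N5 and C4, are not bonded to each other in the reactant. The change joins those ends: C4-N5 forms and C4-O8 breaks. Within the chain, O8-C7 rises to a double bond and C7-N5 drops to a single bond. No bond to a methyl group, to hydrogen or to fluorine is among those that change, and the difluoromethyl group stays on its ring carbon.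

The product is an amide. N5 now bears three single-bonded neighbours: its methyl group, the carbonyl carbon C7 and the ring carbon C4. O8 is a carbonyl oxygen bonded to C7 alone, and C4 bears nitrogen in place of oxygen.

B3LYP-D3(BJ)/def2-SVP, gas phase, for energies, geometries and harmonic frequencies alike; in this class one molecule passes through the saddle point, and both barriers count from the reactant at its lowest located minimum.

Vibrations keep half a quantum each even at absolute zero: the zero-point energy; its change on the way to the saddle point goes into the barrier.

This reaction's barrier: 38.0 kcal/mol in electronic energy, 36.5 kcal/mol with zero-point energy; the correction is -1.5 kcal/mol.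

Four in five of 127 counted reactions of the class show a correction from -1.9 kcal/mol to -1.4 kcal/mol, median -1.7 kcal/mol.

Among these reactions a correction of -1.7 kcal/mol brought the electronic barrier to the one with zero-point energy, within a margin of 0.3 kcal/mol, in at least four cases in five.

Here: 38.0 kcal/mol less 1.7 kcal/mol leaves 36.3 kcal/mol, against 36.5 kcal/mol computed: 0.2 kcal/mol apart, inside the margin.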